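Follow the step `C/[C:7](=[CH:6]/[C:3](C(F)(F)F)=[O:8])[O:2][C:5](=O)c1ccoc1>>C[C:7](/[CH:6]=[C:3](/C(F)(F)F)[O:8][C:5](=O)c1ccoc1)=[O:2]` from the reactant end to the product end: which bonds change, where does the transition state lie, and how high is the barrier?

In the reactant, C5 is a carbonyl carbon that carries a furan ring and is bonded to O2. O2 sits on C7, which also bears a methyl group and is double bonded to C6. C6 is joined to C3, and C3 carries a trifluoromethyl group and the ketone oxygen O8. In the product, C5 with its furan ring sits on O8, and C7 bears the methyl group and O2 as a ketone. Two bonds at C5 are at stake: O8-C5 forms and O2-C5 breaks. In the chain between the two oxygens, C7-O2 rises to a double bond and C6-C7 drops to a single bond. C3-C6 rises to a double bond and O8-C3 drops to a single bond.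

The step drawn here, read from left to right, is a 1,5-shift of an acyl group between the two oxygens of an enol ester of a 1,3-dicarbonyl compound.

The forecaster reasoned that the trifluoromethyl group would deplete the lone pairs on O8 and make it a reluctant attacker. It expected the transition state to be central because O8 would be a deactivated attacker. The forecaster thought that C5 could take up a tetrahedral arrangement. The forecaster concluded that O8-C5 would change before O2-C5, and that the path would run in two stages about a tetrahedral-like region. The forecaster inferred the height of the barrier from the ring it pictured and from a soft tetrahedral carbon at C5.

For the path itself, what follows is electronic energy at B3LYP-D3(BJ)/def2-SVP in the gas phase wherever nothing else is named, with each barrier counted from the minimum at the reactant end of the path. The bond orders are of Wiberg's kind, in the IAO basis.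

Look at C5 with O8 on one side and O2 on the other: at 2% of the stretch of the path in which the bonds change the electronic energy at B3LYP-D3(BJ)/def2-SVP in the gas phase is 5.8 kcal/mol above the minimum at the reactant end of the path, with O8-C5 at 2.34 Å (bond order 0.05), O2-C5 at 1.42 Å (0.88).

Where does the transition state lie? The transition state comes at 49% of the stretch of the path in which the bonds change. The blind forecast that the transition state would be central holds: judged by how far the bond changes have come, the transition state is central.

Again C5 with O8 and O2: at 49% of the stretch of the path in which the bonds change the electronic energy at B3LYP-D3(BJ)/def2-SVP in the gas phase is 16.8 kcal/mol above the minimum at the reactant end of the path, with O8-C5 at 1.81 Å (bond order 0.41), O2-C5 at 1.78 Å (0.44).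

The point at 49% of that stretch is not the path's end: its energy stands 16.8 kcal/mol above the minimum at the product end of the path. The calculation gives a 0.0 kcal/mol reaction energy in electronic energy between the minima at the two ends of the path at B3LYP-D3(BJ)/def2-SVP in the gas phase.

How high is the barrier? The path has a barrier in electronic energy above the minimum at the reactant end of the path at B3LYP-D3(BJ)/def2-SVP in the gas phase that comes to 16.8 kcal/mol. Beside it stands a barrier in electronic energy above the minimum at the reactant end of the path at ωB97M-V/def2-TZVP//B3LYP-D3(BJ)/def2-SVP in the gas phase that comes to 19.1 kcal/mol. The blind forecast of 29.0 kcal/mol for the barrier in electronic energy above the minimum at the reactant end of the path at B3LYP-D3(BJ)/def2-SVP in the gas phase lies 12.2 kcal/mol over the calculated value.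

Do the two changes at C5 come at once or one after the other? The blind forecast that the path would run in two stages does not hold: along the path the bonds change in one stage. O8-C5 reaches half of its change at 53% of the stretch of the path in which the bonds change; O2-C5 reaches half of its change at 47% of that stretch. On the sequence, the blind forecast that O8-C5 would change before O2-C5 along the path has the numbers leaning against it: they put O2-C5 ahead, though not by enough on every measure for a firm call.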